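`[CH:5]#[N+:1][CH2-:4].C1CO[CH:6]=[CH:7]C1`

The bonds to make are C5-C7 and C4-C6, in the reaction `[CH:5]#[N+:1][CH2-:4].C1CO[CH:6]=[CH:7]C1>>C1CO[C@H:6]2[CH2:4][N:1]=[CH:5][C@H:7]2C1`, and the drawing has none that breaks. The step drawn here, read from left to right, is a 1,3-dipolar cycloaddition of a nitrile ylide to an alkene.

Start with what you can read off the drawing. In the nitrile ylide, `[CH:5]#[N+:1][CH2-:4]`, a chain of three heavy atoms runs from C5 through N1 to C4. C5 carries one hydrogen and a triple bond to N1. N1 bears the positive formal charge. C4 is a methylene end and bears the negative formal charge. So the two ends of this chain are the carbons that take on new partners.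

Now the alkene, `C1CO[CH:6]=[CH:7]C1`. This is a six-membered ring with one oxygen atom in it. Its double bond joins C6 and C7, and C6 is the ring carbon bonded to the oxygen. The rest of that ring is three methylene carbons between the oxygen and C7. The new bonds join C5 to C7 and C4 to C6. C7-C6 drops to a single bond, and N1-C5 drops from a triple to a double bond. What comes out, `[CH:5]1=[N:1][CH2:4][C@@H:6]2OCCC[C@H:7]12`, has a five-membered ring with one nitrogen atom, fused to the six-membered ring. C6 and C7 are the two atoms that the rings share.

What stays open is the path between these two ends, and that is what you now follow. From here on, unless something else is named, barriers are counted from the complex of the two partners and given in electronic energy, in the gas phase, at B3LYP-D3(BJ)/def2-SVP. Also, bond orders are Wiberg bond orders in the IAO basis and charges are IAO charges.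

Keep your eye on C5-C7 and C4-C6, and you see that at 4% of the stretch of the path in which the bonds change, the electronic energy at B3LYP-D3(BJ)/def2-SVP in the gas phase is 9.0 kcal/mol above the complex of the two partners, with C5-C7 at 2.68 Å (bond order 0.06), C4-C6 at 2.67 Å (0.06).

Where does the transition state lie? The transition state is reached at 34% of the stretch of the path in which the bonds change. And which of the two new bonds has come further at that point? At the transition state, C4-C6 and C5-C7 are about equally far along. How high does that transition state stand? The climb comes out as a barrier of 16.0 kcal/mol at B3LYP-D3(BJ)/def2-SVP in the gas phase, in electronic energy, above the complex of the two partners. Beside it stands a barrier of 17.7 kcal/mol at ωB97M-V/def2-TZVP//B3LYP-D3(BJ)/def2-SVP in the gas phase, in electronic energy, above the complex of the two partners.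

Do C5-C7 and C4-C6 change together, or one after the other? Along the path C4-C6 and C5-C7 change together. For each bond on its own, C5-C7 has made half of its change by 49% of the stretch of the path in which the bonds change, and C4-C6 has made half of its change by 48% of that stretch.

Return to C5-C7 and C4-C6, and you find that at 96% of the stretch of the path in which the bonds change, the electronic energy at B3LYP-D3(BJ)/def2-SVP in the gas phase is 42.3 kcal/mol below the complex of the two partners, with C5-C7 at 1.70 Å (bond order 0.93), C4-C6 at 1.73 Å (0.90).

The point at 96% of that stretch is not the path's end: its energy stands 16.1 kcal/mol above the minimum at the product end of the path. For the whole step the calculation gives a -58.4 kcal/mol reaction energy at B3LYP-D3(BJ)/def2-SVP in the gas phase, in electronic energy, between the minima at the two ends of the path. With the geometries unchanged, a better level, ωB97M-V/def2-TZVP, gives this step a reaction energy of -66.7 kcal/mol.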